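`C[CH:9]=[N+:7]=[N-:3].CC(=O)N=[C:8]=[S:6]`

What stands on the reacting atoms? C9 carries a methyl group and one hydrogen and is bonded to N7, whose other neighbour is the end nitrogen N3. C8 is bonded to S6 and to a nitrogen that bears an acetyl group. The reaction as drawn is `C[CH:9]=[N+:7]=[N-:3].CC(=O)N=[C:8]=[S:6]>>CC(=O)/N=[C:8]1\[C@@H:9](C)[N:7]=[N:3][S:6]1`. The step drawn here, read from left to right, is a 1,3-dipolar cycloaddition of a diazo compound to an isothiocyanate. C9-C8 forms as a new bond, and N3-S6 forms as a new bond. C9-N7 drops to a single bond, and C8-S6 drops to a single bond. The product holds a five-membered ring.

How high is the saddle point between these two ends? Which kind of energy is meant by that height, and from where is it counted? Neither question can be skipped. The level is ωB97M-V/def2-TZVP//B3LYP-D3(BJ)/def2-SVP in the gas phase, the energies are given in electronic energy and a barrier is counted from the separated molecules, unless something else is named. For the bare electronic energy, the calculation finds a barrier of 8.3 kcal/mol above the separated molecules, in electronic energy at ωB97M-V/def2-TZVP//B3LYP-D3(BJ)/def2-SVP in the gas phase.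

What happens once the vibrations enter? With zero-point energy, the saddle point stands at a barrier of 9.6 kcal/mol above the separated molecules, in electronic energy with zero-point energy at ωB97M-V/def2-TZVP//B3LYP-D3(BJ)/def2-SVP in the gas phase. The enthalpy of activation is the heat content of the saddle point minus that of the starting molecules, with vibrational and thermal energy included. In enthalpy, the step has a barrier of 8.9 kcal/mol above the separated molecules, in enthalpy at ωB97M-V/def2-TZVP//B3LYP-D3(BJ)/def2-SVP in the gas phase. What of the free energy? Here the figure is a barrier of 22.5 kcal/mol above the separated molecules, in free energy (harmonic, 1 atm) at ωB97M-V/def2-TZVP//B3LYP-D3(BJ)/def2-SVP in the gas phase. The low modes need a decision of their own, and treating them after Grimme brings a barrier of 22.8 kcal/mol above the separated molecules, in free energy (low modes after Grimme, 1 atm) at ωB97M-V/def2-TZVP//B3LYP-D3(BJ)/def2-SVP in the gas phase. The standard state needs one too. With the harmonic treatment, the computed value is a barrier of 20.6 kcal/mol above the separated molecules, in free energy (harmonic, 1 M) at ωB97M-V/def2-TZVP//B3LYP-D3(BJ)/def2-SVP in the gas phase. With the Grimme treatment, it is a barrier of 20.9 kcal/mol above the separated molecules, in free energy (low modes after Grimme, 1 M) at ωB97M-V/def2-TZVP//B3LYP-D3(BJ)/def2-SVP in the gas phase.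

Up to here the zero has been the separated molecules. The two partners also form a complex, which offers a second zero. How far apart do the two zeros lie? Counted from the complex of the two partners the barrier in electronic energy at B3LYP-D3(BJ)/def2-SVP in the gas phase is 6.1 kcal/mol higher than counted from the separated molecules. Keep basis-set superposition in mind: with a double-zeta basis, partners that sit close use each other's basis functions, so the complex and the saddle point both come out a few kcal/mol too low relative to the separated molecules. Counted from the complex, the saddle point stands at a barrier of 12.2 kcal/mol above the complex of the two partners, in electronic energy at ωB97M-V/def2-TZVP//B3LYP-D3(BJ)/def2-SVP in the gas phase. The same start in free energy brings a barrier of 15.8 kcal/mol above the complex of the two partners, in free energy (harmonic, 1 atm) at ωB97M-V/def2-TZVP//B3LYP-D3(BJ)/def2-SVP in the gas phase. In enthalpy, the computed value is a barrier of 11.5 kcal/mol above the complex of the two partners, in enthalpy at ωB97M-V/def2-TZVP//B3LYP-D3(BJ)/def2-SVP in the gas phase.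

Where does the step lead? The step has a -17.5 kcal/mol reaction energy between the minima at the two ends of the path, in electronic energy at ωB97M-V/def2-TZVP//B3LYP-D3(BJ)/def2-SVP in the gas phase. The path shows a -8.4 kcal/mol reaction energy between the minima at the two ends of the path, in electronic energy at B3LYP-D3(BJ)/def2-SVP in the gas phase.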